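`CO/[CH:1]=[CH:9]/C.FC(F)(F)[C:5](=[O:4])[O:7][OH:3]>>CO[C@H:1]1[C@H:9](C)[O:3]1.FC(F)(F)[C:5]([OH:4])=[O:7]`

`CO/[CH:1]=[CH:9]/C.C[C:5](=[O:4])[O:7][OH:3]>>CO[C@H:1]1[C@H:9](C)[O:3]1.C[C:5]([OH:4])=[O:7]`

Each of the two reactions drawn here, read from left to right, is an epoxidation of an alkene by a peracid (the Prilezhaev reaction).

In both reactions the alkene is the same molecule: C1 carries a methoxy group, C9 carries a methyl group, and the two carbons share a double bond. The peracid has one frame in both: C5 is the carbonyl carbon, double-bonded to O4 and single-bonded to O7, and the peroxide chain runs from O7 through O3 to H3. O3 bridges the two alkene carbons: the bonds C9-O3 and C1-O3 form, while O3-O7 and O3-H3 break. H3 passes to O4, where the bond H3-O4 forms. C9-C1 drops to a single bond, O7-C5 rises to a double bond, and C5-O4 drops to a single bond. The one group that is changed stands on C5: the trifluoromethyl member is trifluoroperacetic acid, with a trifluoromethyl group there, and the methyl member is peracetic acid, with a methyl group. C5 itself forms and breaks no bond; it is joined directly to O7 and O4, each of which does, and O7 stands between C5 and O3. One product, common to both members, is the epoxide, a three-membered ring of two carbons and one oxygen that carries the methoxy and methyl groups. The other is a carboxylic acid: trifluoroacetic acid in the trifluoromethyl member, acetic acid in the methyl member.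

The energies at both levels rest on the geometries optimised at B3LYP-D3(BJ)/def2-SVP; a gap is called only where it is larger than 1.0 kcal/mol; the two barriers have one kind of zero: the separated molecules; all barriers here are electronic energies in the gas phase. At M06-2X/def2-TZVP the calculation gives 15.3 kcal/mol for the trifluoromethyl member and 22.8 kcal/mol for the methyl member; the gap is 7.5 kcal/mol, and the lower barrier is the trifluoromethyl member's. At ωB97M-V/def2-TZVP one finds a barrier of 12.2 kcal/mol for the trifluoromethyl member and of 19.2 kcal/mol for the methyl member; the trifluoromethyl member's is the lower by 7.0 kcal/mol. The change from M06-2X/def2-TZVP to ωB97M-V/def2-TZVP moves the trifluoromethyl member's barrier by -3.1 kcal/mol and the methyl member's by -3.6 kcal/mol; the gap between the two, counted as the methyl member's barrier less the trifluoromethyl member's, changes from +7.5 kcal/mol to +7.0 kcal/mol, by 0.5 kcal/mol. Among 570 counted pairs that 412 reactions of the class form, 4.1 kcal/mol is the median size of a barrier's move and 0.2 kcal/mol that of a gap's; eight of ten gaps move by 0.5 kcal/mol or less; of the 443 pairs whose gap is called at M06-2X/def2-TZVP, the order is kept at ωB97M-V/def2-TZVP by 422, turned round by none and too close to call for 21; this pair is among those counted. When a further pair of the class is taken up, the gap at M06-2X/def2-TZVP carries over to ωB97M-V/def2-TZVP as it is, within 0.5 kcal/mol in eight cases of ten; a single barrier is another matter: its median move, 4.1 kcal/mol, is at least twice the gap's, 0.2 kcal/mol; what is counted is how the change of level carries through a pair, not the error of either level. This pair's gap moves by 0.5 kcal/mol, within the 0.5 kcal/mol that eight of ten keep; and the order stands: the lower barrier is the trifluoromethyl member's at M06-2X/def2-TZVP and at ωB97M-V/def2-TZVP.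

How often such an estimate holds was counted on some computed cases of the class; for further cases it may hold less often.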